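Notes to self on one exchange at sulfur; keep the labels straight. The structures as drawn: `C1CC1[S-:7].COc1ccccc1[S:8][S:4]C>>COc1ccccc1[S:8][S:7]C1CC1.C[S-:4]`. On the left, S7 carries the negative charge and sits directly on a three-membered carbon ring. The second molecule holds S8 and S4, joined to each other. S8 sits on a benzene ring, and the ring carbon next door bears a methoxy group. S4 sits on a methyl group and has nothing else beside S8. On the right, S7 is bonded to S8, and the negative charge stands on S4, which keeps its methyl group. There is one negative charge on each side, and it has moved from S7 to S4.

As drawn, from left to right, this step is a thiol-disulfide exchange, in which a thiolate attacks one sulfur of a disulfide and the other sulfur leaves as a thiolate. This calculation treats one thiolate anion and one disulfide in a continuum model of the solvent, with no explicit solvent molecule and with no thiol or added base.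

For the rest of these notes, partner A is `[S-:7]C1CC1`, which bears S7, and partner B is `COc1ccccc1[S:8][S:4]C`, which bears S4 and S8. The bond list is short: S7-S8 forms and S8-S4 breaks. S8 is the atom in the middle. It keeps its bond to the benzene ring and exchanges one sulfur neighbour for another. Both rings, the methoxy group and the methyl group keep all their bonds. The new bond and the old bond are of the same kind, a single bond between two sulfurs.

That leaves a handful of open questions. How are the three sulfurs arranged when the exchange is under way? Does one bond run ahead of the other, or do they move as a pair? Where between the two ends does the saddle point lie? Which partner gives electrons, and how much? How high is the barrier, what does it cost to bend each partner, and where does the step end?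

Start with the geometry. The optimised structure has 2.48 Å for S7-S8 and 2.55 Å for S8-S4 at the transition state. For scale, the two ends of the path offer S8-S4 at 2.11 Å at the reactant end of the path and S7-S8 at 2.14 Å at the product end of the path. The three sulfurs make an angle S7-S8-S4 of 177° at the transition state.

Lengths are one measure of progress, and bond orders are another. A note on the scale for those: the charges are IAO charges and the bond orders are of Wiberg's kind, in the IAO basis. The saddle point has a bond order of 0.50 for S7-S8 at the transition state beside a bond order of 0.43 for S8-S4. Put as progress, S7-S8 stands at 55% of its change in bond order, and S8-S4 stands at 59% of its change in bond order. Now the question of which bond runs ahead: at the transition state, S8-S4 and S7-S8 are about equally far along. The calculation assigns the step a synchronicity of 0.97 at the transition state.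

And the position on the path? The transition state is central. As the average behind that, the two forming and breaking bonds have made 57% of their change in bond order on average at the transition state.

Next, the electrons. The drawn charge starts on S7 and ends on S4, and the saddle point lies between those two pictures. How much has crossed by then? At this point, partner A has given up 0.57 e of charge at the transition state.

Now the energies. Unless something else is named, barriers are counted from the separated molecules and given in electronic energy, in a conductor-like polarizable continuum model of water, at B3LYP-D3(BJ)/ma-def2-SVP (with p functions on hydrogen); the geometries were optimised in that medium too. The saddle point comes out with a -2.4 kcal/mol barrier at B3LYP-D3(BJ)/ma-def2-SVP (with p functions on hydrogen) in a conductor-like polarizable continuum model of water, in electronic energy, above the separated molecules. The second starting point is the complex, and there the calculation has a 2.7 kcal/mol barrier at B3LYP-D3(BJ)/ma-def2-SVP (with p functions on hydrogen) in a conductor-like polarizable continuum model of water, in electronic energy, above the complex of the two partners. Counted from the complex of the two partners the barrier in electronic energy at B3LYP-D3(BJ)/ma-def2-SVP (with p functions on hydrogen) in a conductor-like polarizable continuum model of water is 5.1 kcal/mol higher than counted from the separated molecules. One caution: in a basis of this size each partner borrows the other's basis functions once the two are close, which lowers the complex and the transition state by a few kcal/mol against the separated molecules (basis-set superposition). The separated molecules first bind to the complex; the saddle point lies above that complex and below the separated molecules: hence the minus sign.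

What does it cost to bend each partner into its shape at the saddle point? The electronic distortion energy of partner B at B3LYP-D3(BJ)/ma-def2-SVP (with p functions on hydrogen) in a conductor-like polarizable continuum model of water, 16.6 kcal/mol, is larger than that of partner A, 0.4 kcal/mol. Against that distortion stands an electronic interaction energy of -19.3 kcal/mol between the two distorted partners at the transition state at B3LYP-D3(BJ)/ma-def2-SVP (with p functions on hydrogen) in a conductor-like polarizable continuum model of water.

Where does the step end, once both products have relaxed and moved apart? The step closes with a reaction energy of -0.5 kcal/mol at B3LYP-D3(BJ)/ma-def2-SVP (with p functions on hydrogen) in a conductor-like polarizable continuum model of water, in electronic energy, between the separate, relaxed molecules of the two sides. For steps of this kind the more reliable ωB97M-V/def2-TZVP puts the barrier above the complex of the two partners about 8 kcal/mol higher than B3LYP-D3(BJ)/ma-def2-SVP does, which would make it about 11 kcal/mol for this step.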